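`C[N+:3](=[CH2:10])[CH-:8]/[CH:9]=[C:4](/c1ccc([N+](=O)[O-])cc1)[CH3:2]`

Bonds to track: H2-C10 and H2-C2, in the step `C[N+:3](=[CH2:10])[CH-:8]/[CH:9]=[C:4](/c1ccc([N+](=O)[O-])cc1)[CH3:2]>>C[N:3]([CH3:10])/[CH:8]=[CH:9]\[C:4](c1ccc([N+](=O)[O-])cc1)=[CH2:2]`. H2-C10 forms and H2-C2 breaks, with H2 travelling from the methyl carbon C2 to the methylene end C10, across the chain C2, C4, C9, C8, N3, C10. The atom labels are the same in both reactions I'm comparing.

Reading the two ends of the drawing, the chain rearranges in the same step. C2-C4 rises to a double bond, and C9-C8 rises to a double bond. C4-C9 drops to a single bond, and N3-C10 drops to a single bond. In the reactant N3 carries a formal plus charge and C8 a formal minus charge; in the product both are gone.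

The one change is the group on C4. It is 4-nitrophenyl in `[CH2:10]=[N+:3](C)[CH-:8]/[CH:9]=[C:4](\[CH3:2])c1ccc([N+](=O)[O-])cc1` and (methoxycarbonyl)methyl in `[CH2:10]=[N+:3](C)[CH-:8]/[CH:9]=[C:4](\[CH3:2])CC(=O)OC`. Everything else in the two reactants is the same. In the 4-nitrophenyl member a ring carbon is bonded to C4, and in the (methoxycarbonyl)methyl member a methylene carbon is. C4 holds no bond to H2 at either end of the step; it sits next to C2, the atom that loses H2.

Open questions for later me: how high is the barrier in each member? At each transition state, how far have H2-C2 and H2-C10 come? What charge sits on C10, and where does each step end?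

The setting, unless another is named: electronic energy, ωB97M-V/def2-TZVP//B3LYP-D3(BJ)/def2-SVP, the gas phase, with a barrier measured from the minimum at the reactant end of the path. For the barrier itself, going from the (methoxycarbonyl)methyl member to the 4-nitrophenyl member lowers the barrier in electronic energy above the minimum at the reactant end of the path at ωB97M-V/def2-TZVP//B3LYP-D3(BJ)/def2-SVP in the gas phase by 2.5 kcal/mol, from 7.7 kcal/mol to 5.2 kcal/mol.

Now the two transition states, member by member. By bond order is meant the Wiberg bond order in the IAO basis, by charge the IAO charge, at B3LYP-D3(BJ)/def2-SVP. C2 is bonded to C4. The bond to ask about next is H2-C2, with H2-C10 beside it. Does either one stand out in either member? At the transition state of the 4-nitrophenyl member, H2-C2 and H2-C10 are about equally far along. At the transition state of the (methoxycarbonyl)methyl member, H2-C2 and H2-C10 are about equally far along. And where on the path does the saddle point sit? The transition state is early in both members. Going through the reacting centres, the two members are about the same in the mean share of their change in bond order that the two forming and breaking bonds have made, the charge on H2, the charge on C2 and the synchronicity, all at the transition state.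

C10 is the atom that takes up H2. The calculation has a charge of -0.28 e on C10 at the transition state of the 4-nitrophenyl member, beside a charge of -0.30 e on C10 at the transition state of the (methoxycarbonyl)methyl member.

Now the product end of the path: `C=C(/C=C\N(C)C)c1ccc([N+](=O)[O-])cc1` for the 4-nitrophenyl member and `C=C(/C=C\N(C)C)CC(=O)OC` for the (methoxycarbonyl)methyl member, both neutral as drawn. The reaction energy in electronic energy between the minima at the two ends of the path at ωB97M-V/def2-TZVP//B3LYP-D3(BJ)/def2-SVP in the gas phase for the (methoxycarbonyl)methyl member, -25.4 kcal/mol, and that for the 4-nitrophenyl member, -25.0 kcal/mol, are about the same.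

Another pair of barriers to keep beside the first pair. The 4-nitrophenyl member shows a 3.7 kcal/mol barrier in electronic energy above the minimum at the reactant end of the path at B3LYP-D3(BJ)/def2-SVP in the gas phase for the 4-nitrophenyl member. The (methoxycarbonyl)methyl member shows a 4.6 kcal/mol barrier in electronic energy above the minimum at the reactant end of the path at B3LYP-D3(BJ)/def2-SVP in the gas phase for the (methoxycarbonyl)methyl member.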